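What stands at the reacting atoms as drawn? The reaction is `C[C:3](C(F)(F)F)=[CH2:5].FC(F)(F)[C:7](=[O:4])[O:10][OH:8]>>C[C@:3]1(C(F)(F)F)[CH2:5][O:8]1.FC(F)(F)[C:7]([OH:4])=[O:10]`. The step drawn here, read from left to right, is an epoxidation of an alkene by a peracid (the Prilezhaev reaction).

Which groups does the alkene carry? The alkene `[CH2:5]=[C:3](C)C(F)(F)F` has its double bond between C3 and C5. C3 bears a methyl group and a trifluoromethyl group. C5 is a methylene end, with two hydrogens and no other substituent.

What does the peracid bring to the step? The peracid `[O:4]=[C:7]([O:10][OH:8])C(F)(F)F` has a trifluoromethyl group on C7. C7 also holds O4 by a double bond and O10 by a single bond. O10 is joined to O8, and O8 bears H8, the one hydrogen of the molecule.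

Which bonds change at O8? O8 passes from the peracid to the alkene. O8-O10 breaks and O8-H8 breaks. C5-O8 forms and C3-O8 forms, and C5-C3 drops to a single bond.

What happens in the remainder of the peracid? H8-O4 forms. C7-O4 drops to a single bond, and O10-C7 rises to a double bond.

What is new in the products? New in `C[C@:3]1(C(F)(F)F)[CH2:5][O:8]1` is a three-membered ring of C3, C5 and O8. C3 now bears the methyl group, the trifluoromethyl group and the ring oxygen, and C5 keeps its two hydrogens beside the ring oxygen. The other product, `[O:10]=[C:7]([OH:4])C(F)(F)F`, is a carboxylic acid with the trifluoromethyl group on C7.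

Gas phase, electronic energies, barriers from the separated molecules; the geometries come from B3LYP-D3(BJ)/def2-SVP. This step's barrier reads 10.7 kcal/mol at B3LYP-D3(BJ)/def2-SVP and 12.6 kcal/mol at B3LYP-D3(BJ)/def2-TZVP, a move by +1.9 kcal/mol. In its class, 176 steps computed alike, the same change comes to +1.9 kcal/mol in the median and to between +0.8 kcal/mol and +3.0 kcal/mol in eight of ten: this step lies inside that span. Add the class's median to a barrier at B3LYP-D3(BJ)/def2-SVP: in eight of ten or more of these steps the sum lay within 1.1 kcal/mol of the barrier at B3LYP-D3(BJ)/def2-TZVP; on a next step of the class allow for as much. For this step the sum is 12.6 kcal/mol and the barrier at B3LYP-D3(BJ)/def2-TZVP 12.6 kcal/mol: 0.0 kcal/mol apart, within the allowance; without the median added the miss is 1.9 kcal/mol; this step is itself among the 176 steps counted.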